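`C[C@@:7]12[C@H](C3CCC3)C[C@@H:9]([N:6]=[N:8]1)[N:2]=[N:1]2`

A: C7-N1 and N2-C9 have to break, and no new bond forms between atoms that were apart. In the bicyclic reactant `C[C@:7]12[N:8]=[N:6][C@H:9](C[C@H]1C1CCC1)[N:2]=[N:1]2`, C7 carries the methyl group and C9 carries a hydrogen. Three bridges span these two bridgeheads: N8 and N6, N1 and N2, and a two-carbon bridge whose carbon next to C7 bears the cyclobutyl group.

B: Are the two bonds that break alike as drawn?

A: They are different bonds. C7-N1 ends at the carbon with the methyl group, and N2-C9 ends at the carbon with the hydrogen.

B: What is left once both are gone?

A: N1 and N2 leave as dinitrogen, `N#N`. The rest is the six-membered ring `C[C:7]1=[N:8][N:6]=[CH:9]C[C@H]1C1CCC1`, which holds C7, N8, N6, C9, the methylene carbon and the carbon with the cyclobutyl group. C7-N8 rises to a double bond, C9-N6 rises to a double bond, N1-N2 rises to a triple bond, and N6-N8 drops to a single bond.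

B: Where do the structures for the energies come from?

A: The saddle point and the minima on both sides were optimised at B3LYP-D3(BJ)/def2-SVP, and every other level here is a single point on those geometries.

B: What is open, then? How far does the barrier differ from level to level, and how high is it at each?

A: To fix the terms, the level is B3LYP-D3(BJ)/def2-SVP in the gas phase and the energies are given in electronic energy, unless something else is named; a barrier is counted from the reactant at its lowest located minimum.

B: Begin with the level that keeps the basis set of the geometry. What does it do?

A: Going from B3LYP-D3(BJ)/def2-SVP to B3LYP/def2-SVP//B3LYP-D3(BJ)/def2-SVP, in electronic energy in the gas phase, moves the barrier, counted from the reactant at its lowest located minimum, by 0.2 kcal/mol, which counts as about the same.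

B: And the next level, with a basis set of its own as well?

A: Going from B3LYP-D3(BJ)/def2-SVP to M06-2X/6-31G(d)//B3LYP-D3(BJ)/def2-SVP, in electronic energy in the gas phase, raises the barrier, counted from the reactant at its lowest located minimum, by 2.5 kcal/mol.

B: Then the two remaining levels, one basis set after the other?

A: For the first of them, going from B3LYP-D3(BJ)/def2-SVP to ωB97X-D/6-311+G(d,p)//B3LYP-D3(BJ)/def2-SVP, in electronic energy in the gas phase, raises the barrier, counted from the reactant at its lowest located minimum, by 3.5 kcal/mol. For the second, going from B3LYP-D3(BJ)/def2-SVP to ωB97X-D/def2-TZVP//B3LYP-D3(BJ)/def2-SVP, in electronic energy in the gas phase, raises the barrier, counted from the reactant at its lowest located minimum, by 3.4 kcal/mol.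

B: Now the barriers themselves, in that order. How high is the saddle point where the geometry was found?

A: The step has a barrier in electronic energy above the reactant at its lowest located minimum at B3LYP-D3(BJ)/def2-SVP in the gas phase that comes to 10.1 kcal/mol. Next comes a barrier in electronic energy above the reactant at its lowest located minimum at B3LYP/def2-SVP//B3LYP-D3(BJ)/def2-SVP in the gas phase that comes to 9.9 kcal/mol. Then stands a barrier in electronic energy above the reactant at its lowest located minimum at M06-2X/6-31G(d)//B3LYP-D3(BJ)/def2-SVP in the gas phase that comes to 12.6 kcal/mol. The calculation continues with a barrier in electronic energy above the reactant at its lowest located minimum at ωB97X-D/6-311+G(d,p)//B3LYP-D3(BJ)/def2-SVP in the gas phase that comes to 13.6 kcal/mol. The list closes with a barrier in electronic energy above the reactant at its lowest located minimum at ωB97X-D/def2-TZVP//B3LYP-D3(BJ)/def2-SVP in the gas phase that comes to 13.4 kcal/mol.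

B: That covers the saddle point. What about the two ends of the step, the bicyclic reactant on one side and the ring with dinitrogen on the other?

A: The step carries a reaction energy of -32.6 kcal/mol in electronic energy between the separate, relaxed molecules of the two sides at B3LYP-D3(BJ)/def2-SVP in the gas phase. Next comes a reaction energy of -38.0 kcal/mol in electronic energy between the separate, relaxed molecules of the two sides at B3LYP/def2-SVP//B3LYP-D3(BJ)/def2-SVP in the gas phase. Then stands a reaction energy of -32.0 kcal/mol in electronic energy between the separate, relaxed molecules of the two sides at M06-2X/6-31G(d)//B3LYP-D3(BJ)/def2-SVP in the gas phase. The calculation continues with a reaction energy of -34.5 kcal/mol in electronic energy between the separate, relaxed molecules of the two sides at ωB97X-D/6-311+G(d,p)//B3LYP-D3(BJ)/def2-SVP in the gas phase. The list closes with a reaction energy of -36.2 kcal/mol in electronic energy between the separate, relaxed molecules of the two sides at ωB97X-D/def2-TZVP//B3LYP-D3(BJ)/def2-SVP in the gas phase.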